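Which bonds have to be made and broken in `Cl[C:9](=[CH2:5])[CH:6]=[O:4].CCO[CH:3]=[CH2:2]>>CCO[C@H:3]1[CH2:5][C:9](Cl)=[CH:6][O:4][CH2:2]1`?

The step drawn here, read from left to right, is a hetero-Diels-Alder reaction of a heterodiene with an alkene. Two bonds form, C5-C3 and O4-C2, and each joins an atom of one molecule to an atom of the other. No atom leaves its partner here; the older bonds change in order. C5-C9 drops to a single bond, C6-O4 drops to a single bond, C3-C2 drops to a single bond, and C9-C6 rises to a double bond. Now the molecules. The heterodiene is an unsaturated aldehyde with the chain C5, C9, C6, O4: C5 is a methylene end, C9 carries the chlorine, and C6 is the aldehyde carbon with its one hydrogen. The alkene is ethyl vinyl ether: C2 is its methylene end, and C3 bears one hydrogen and the ethoxy group. The product is a single molecule, a six-membered ring of five carbons and one oxygen, running C3, C5, C9, C6, O4, C2. C3 is drawn there as a stereocentre, with one configuration.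

A reaction energy is the difference between the separate, relaxed molecules of the two sides; one set of geometries, optimised at B3LYP-D3(BJ)/def2-SVP, serves both levels; the comparison is of electronic energies in the gas phase. For this step the calculation gives a reaction energy of -22.0 kcal/mol at B3LYP/def2-SVP and of -27.6 kcal/mol at B3LYP-D3(BJ)/def2-SVP: a shift of -5.6 kcal/mol. Among the 174 steps counted for this class, the shift has its median at -6.8 kcal/mol; -8.8 kcal/mol to -5.6 kcal/mol holds eight of ten; among those counted, this step lies at the upper end of that span. With a further step of this class in hand, take 6.8 kcal/mol off the value at B3LYP/def2-SVP, and the result estimates its reaction energy at B3LYP-D3(BJ)/def2-SVP, allowing 2.0 kcal/mol, that span's farthest reach from its median; what the margin covers is the shift's spread among the counted steps, not the error of either level. This step by the rule: -22.0 kcal/mol less 6.8 kcal/mol comes to -28.8 kcal/mol, where B3LYP-D3(BJ)/def2-SVP gives -27.6 kcal/mol; the difference, 1.2 kcal/mol, is inside the margin.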